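Exam question: follow the reaction `C[N+:9](=[CH2:8])[CH-:6][C:4]1=[C:1]([CH3:5])CCCC1>>C[N:9]([CH3:8])/[CH:6]=[C:4]1/CCCC[C:1]1=[CH2:5]` from the reactant end of its path to the product end, and state where the transition state lies and how high the barrier is.

The bonds to be made and broken are these: H5-C8 has to form and H5-C5 has to break, so H5 moves from the methyl carbon C5 to the methylene carbon C8. As drawn, from left to right, this step is a [1,6] shift of hydrogen from a methyl group, cis to the dipole on the far carbon of the vinyl group, to the methylene end of a vinyl azomethine ylide, giving an N-methyl-1-aminodiene.

Reading the reactant atom by atom, N9 carries a methyl group and the formal positive charge, and it is double-bonded to C8 and single-bonded to C6. C6 carries the formal negative charge and is joined to C4. C4 and C1 are double-bonded to each other, and both belong to a six-membered ring of carbon atoms. C1 carries the methyl group C5, and H5 is one of the three hydrogens of that group. The atoms C5, C1, C4, C6, N9 and C8 form an open chain of six, and H5 has to cross from one end of that chain to the other.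

The product as drawn carries no formal charges. N9 there is bonded to C6 and to two methyl groups, one of which is C8. In the same step, C5-C1 rises to a double bond, C4-C6 rises to a double bond, C1-C4 drops to a single bond and N9-C8 drops to a single bond. The ring keeps its six members.

To follow the path in numbers, unless the sentence names something else, read every energy as electronic energy at B3LYP-D3(BJ)/def2-SVP in the gas phase and every barrier as measured from the minimum at the reactant end of the path. Likewise, charges are IAO charges and bond orders are Wiberg bond orders in the IAO basis.

The atoms to look at are H5, C5 and C8. In the calculation, at 25% of the stretch of the path in which the bonds change, the electronic energy at B3LYP-D3(BJ)/def2-SVP in the gas phase is 2.1 kcal/mol above the minimum at the reactant end of the path, with H5-C8 at 1.76 Å (bond order 0.17), H5-C5 at 1.16 Å (0.77).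

Where does the transition state lie? The transition state is reached at 43% of the stretch of the path in which the bonds change. Judged by how far the bond changes have come at the transition state, 34% on average (under 40% early, over 60% late), the transition state is early; the per cent of the stretch says where it lies on the way, which is another measure.

How high is the barrier? The calculation gives a 3.4 kcal/mol barrier in electronic energy above the minimum at the reactant end of the path at B3LYP-D3(BJ)/def2-SVP in the gas phase. Beside it stands a 6.3 kcal/mol barrier in electronic energy above the minimum at the reactant end of the path at ωB97M-V/def2-TZVP//B3LYP-D3(BJ)/def2-SVP in the gas phase. The path runs in one stage.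

On the far side of the transition state, the atoms to look at are again H5, C8 and C5. In the computed path, at 77% of the stretch of the path in which the bonds change, the electronic energy at B3LYP-D3(BJ)/def2-SVP in the gas phase is 11.5 kcal/mol below the minimum at the reactant end of the path, with H5-C8 at 1.12 Å (bond order 0.83), H5-C5 at 1.76 Å (0.11). From the point at 77% of that stretch the energy has 10.2 kcal/mol yet to fall to the minimum at the product end of the path. The calculation gives a -21.7 kcal/mol reaction energy in electronic energy between the minima at the two ends of the path at B3LYP-D3(BJ)/def2-SVP in the gas phase.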